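I look for the bonds in the drawing: `c1c([c:2]([O-:6])c(c(c1OC)OC)OC)C(c1ccnc2c1cccc2)=O.C[CH2:5][Br:7]>>c1cc2nccc(C(c3[c:2](c(c(c(c3)OC)OC)OC)[O:6][CH2:5]C)=O)c2cc1.[Br-:7]`. O6-C5 forms. C5-Br7 breaks. In the reactants the formal negative charge stands on O6, which is bonded to ring carbon C2. That ring also carries three methoxy groups and a ketone carbonyl. In the bromoethane C5 is bonded to Br7 and to a methyl group. In the products O6 bears an ethyl group, and Br7 is a bromide ion with the negative charge. The step is a halide displacement at carbon by an aryloxide.

One saddle point lies between these two sides. How high is it? Which kind of energy do I quote? Which zero do I count against?

I fix the convention now: the measure is gas-phase electronic energy, from the separated molecules, save where noted. Behind both geometries and energies stands a neural network potential, OrbMol v2. The calculation finds a barrier of 7.4 kcal/mol, in electronic energy, above the isolated molecules. I take that as my base. The path started from one initial conformer.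

Now I change the kind of energy and go straight to free energy, with low modes after Grimme. This treatment counts each vibration as something between an oscillator and a free rotor, and the softer the vibration, the closer to the rotor. The barrier counted from the isolated molecules goes up by 13.1 kcal/mol as free energy (298 K and 1 atm, low modes after Grimme) is used instead of electronic energy. That leaves a barrier of 20.5 kcal/mol, in free energy, above the isolated molecules.

Now the zero. Separated molecules are one choice. The two reactants in contact are another. Back in electronic energy, the calculation finds a barrier of 18.6 kcal/mol, in electronic energy, above the complex of the two partners. The electronic barrier is 11.2 kcal/mol higher from the complex of the two partners than from the separate molecules. The free-energy counterpart is a barrier of 19.1 kcal/mol, in free energy, above the complex of both partners. The potential was built to copy ωB97M-V with def2-TZVPD.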